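I start with what is drawn. The first molecule is `[CH2:3]=[O+:7][O-:8]`: a methylene carbon C3, a central oxygen O7 with a formal positive charge, a terminal oxygen O8 with a formal negative charge. The second is `CC(C)/[CH:5]=[CH:1]/[N+](=O)[O-]`: C1 bears the nitro group, C5 bears the isopropyl group. The product is `CC(C)[C@@H:5]1[CH2:3][O:7][O:8][C@H:1]1[N+](=O)[O-]`. I read the changes off the drawings. C3-C5 forms. O8-C1 forms. C3-O7 drops to a single bond. C5-C1 drops to a single bond. The product ring has five members, with two oxygens side by side. The shape of the transition state is exo.

Now an estimate from the structures alone. The forecaster reasoned that this three-atom partner is very reactive, and it reasoned that its additions to alkenes should cost little. It expected the nitro group to help the alkene take up the carbon end. It thought the isopropyl group on the attacked carbon would add some cost. The barrier should therefore be small but positive. For the reaction energy, the forecaster argued that two new single bonds would replace weak pi bonding, so the step should release a great deal of energy.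

I fix my convention: unless something else is named, an energy here is an electronic energy at ωB97M-V/def2-TZVP on geometries from B3LYP-D3(BJ)/def2-SVP in the gas phase, and a barrier is counted from the separated molecules. The saddle point then comes with a -4.0 kcal/mol barrier in electronic energy above the separated molecules at ωB97M-V/def2-TZVP//B3LYP-D3(BJ)/def2-SVP in the gas phase. The blind forecast of 6.0 kcal/mol for the barrier in electronic energy above the separated molecules at ωB97M-V/def2-TZVP//B3LYP-D3(BJ)/def2-SVP in the gas phase came out 10.0 kcal/mol too high. On the energy of the whole step, the blind forecast of -52.0 kcal/mol for the reaction energy in electronic energy between the separate, relaxed molecules of the two sides at ωB97M-V/def2-TZVP//B3LYP-D3(BJ)/def2-SVP in the gas phase came out 19.6 kcal/mol too high.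

I go on through the kinds of energy. With zero-point energy I get a -2.1 kcal/mol barrier in electronic energy with zero-point energy above the separated molecules at ωB97M-V/def2-TZVP//B3LYP-D3(BJ)/def2-SVP in the gas phase. Next is a -2.9 kcal/mol barrier in enthalpy above the separated molecules at ωB97M-V/def2-TZVP//B3LYP-D3(BJ)/def2-SVP in the gas phase. Then comes a 10.7 kcal/mol barrier in free energy (harmonic, 1 atm) above the separated molecules at ωB97M-V/def2-TZVP//B3LYP-D3(BJ)/def2-SVP in the gas phase. The treatment after Grimme places each vibration's entropy between that of a harmonic oscillator and that of a free rotor, closer to the rotor the softer the vibration, while zero-point energy and enthalpy stay harmonic. With it I have a 10.9 kcal/mol barrier in free energy (low modes after Grimme, 1 atm) above the separated molecules at ωB97M-V/def2-TZVP//B3LYP-D3(BJ)/def2-SVP in the gas phase. In the other standard state I have a 9.0 kcal/mol barrier in free energy (low modes after Grimme, 1 M) above the separated molecules at ωB97M-V/def2-TZVP//B3LYP-D3(BJ)/def2-SVP in the gas phase.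

Now other levels: on the geometries optimised at B3LYP-D3(BJ)/def2-SVP, the saddle point's and those of the minima on both sides, the barrier in electronic energy above the separated molecules in the gas phase comes to -8.4 kcal/mol at B3LYP-D3(BJ)/def2-SVP, -5.2 kcal/mol at M06-2X/6-311+G(d,p), -7.2 kcal/mol at M06-2X/6-31G(d) and -4.0 kcal/mol at ωB97M-V/def2-TZVP. Solvent comes at the end. For acetonitrile, going from the gas phase to the SMD (solvation model based on density) continuum model of acetonitrile at B3LYP-D3(BJ)/def2-SVP, in electronic energy, raises the barrier, counted from the separated molecules, by 2.8 kcal/mol. For toluene, going from the gas phase to the SMD (solvation model based on density) continuum model of toluene at B3LYP-D3(BJ)/def2-SVP, in electronic energy, raises the barrier, counted from the separated molecules, by 1.7 kcal/mol.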